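Let us start with what you can read off the drawing alone: `C/[N:3]=[CH:2]\C.C=[CH:8][CH2:7][NH2:4]>>[NH:4]=[CH2:7].C=[CH:8][CH:2](C)[NH:3]C`. In the imine, C2 carries a methyl group and a hydrogen, and N3 carries a methyl group. In the other partner, C7 is a methylene carbon between N4 and C8, C8 is the inner carbon of a vinyl group, and H4 sits on N4.

What must happen? C8-C2 forms and H4-N3 forms, while C7-C8 breaks and N4-H4 breaks. C7-N4 rises to a double bond, and C2-N3 drops to a single bond. Count round C2, N3, H4, N4, C7 and C8, and you see that the reacting atoms form a ring of six atoms.

What would you forecast from the structures alone? The forecaster reasoned that the same kinds of bond stand on both sides of the arrow, so the reaction should be close to thermoneutral. The transition state should then be central. The forecaster reasoned that the barrier would be set by the cleavage of an unactivated carbon-carbon bond with only a modest enophile. The forecaster expected the light hydrogen H4 to pass between the two nitrogens ahead of the heavy-atom cleavage of C7-C8. The forecaster pictured a path in two stages through a single transition state: hydrogen transfer and C8-C2 formation would come first, and the breaking of C7-C8 would then release the formaldimine.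

Now the calculation takes over. In what comes now, energies are given in electronic energy at B3LYP-D3(BJ)/def2-SVP in the gas phase, unless something else is named, and a barrier is counted from the complex of the two partners. Likewise, by bond order is meant the Wiberg bond order in the IAO basis, by charge the IAO charge. Begin with C8-C2, H4-N3, C7-C8 and N4-H4: 2% into the stretch of the path in which the bonds change, the electronic energy at B3LYP-D3(BJ)/def2-SVP in the gas phase stands at 22.9 kcal/mol above the complex of the two partners; C8-C2 is 2.38 Å long (bond order 0.08), H4-N3 is 1.74 Å long (0.10), C7-C8 is 1.53 Å long (1.00), N4-H4 is 1.02 Å long (0.82).

Where does the transition state lie? The transition state comes at 51% of the stretch of the path in which the bonds change. The blind forecast that the transition state would be central holds: judged by how far the bond changes have come, the transition state is central.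

How high is the saddle point? It comes with a barrier in electronic energy above the complex of the two partners at B3LYP-D3(BJ)/def2-SVP in the gas phase that comes to 62.6 kcal/mol. Next to it stands a barrier in electronic energy above the complex of the two partners at ωB97M-V/def2-TZVP//B3LYP-D3(BJ)/def2-SVP in the gas phase that comes to 73.4 kcal/mol. On the height, the blind forecast of 36.0 kcal/mol for the barrier in electronic energy above the complex of the two partners at B3LYP-D3(BJ)/def2-SVP in the gas phase lies 26.6 kcal/mol under the calculated value.

Do the bonds change together or one after the other? Along the path N4-H4 changes before C7-C8, and along the path N4-H4 and H4-N3 change together. Now take C8-C2 and C7-C8: C8-C2 reaches half of its change at 46% of the stretch of the path in which the bonds change, and C7-C8 reaches half of its change at 65% of that stretch. Along the path C7-C8 lags behind C8-C2. As for the sequence, the blind forecast that H4-N3 would change before C7-C8 along the path holds: along the path H4-N3 changes before C7-C8. The forecast that the path would run in two stages does not hold: along the path the bonds change in one stage.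

Return to C7-C8 and H4-N3: 99% into the stretch of the path in which the bonds change, the electronic energy at B3LYP-D3(BJ)/def2-SVP in the gas phase stands at 28.3 kcal/mol above the complex of the two partners; C8-C2 is 1.54 Å long (bond order 0.96), H4-N3 is 1.02 Å long (0.83), C7-C8 is 2.28 Å long (0.11), N4-H4 is 1.75 Å long (0.09). The point at 99% of that stretch is not the path's end: its energy stands 23.0 kcal/mol above the minimum at the product end of the path. Overall the calculation gives a 5.3 kcal/mol reaction energy in electronic energy between the minima at the two ends of the path at B3LYP-D3(BJ)/def2-SVP in the gas phase.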